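The groups at the reacting atoms can be read off the step as drawn, `FC(F)(F)[CH2:1][C:3][Cl:5]>>FC(F)(F)/[CH:1]=[CH:3]/[Cl:5]`. The step drawn here, read from left to right, is a 1,2-shift of hydrogen in a singlet carbene. The reactant is a neutral open chain of three carbon atoms, with no ring and no formal charge. C1 is a methylene carbon with four neighbours: the carbon of the trifluoromethyl group, the named hydrogen H1, a second hydrogen that carries no label, and C3. C3 is the carbene carbon, and it has two neighbours, C1 and the chlorine atom Cl5. The halogen therefore stands directly on the carbene carbon, while the trifluoromethyl group stands on the adjacent carbon that supplies the hydrogen. The three fluorine atoms and the carbon that holds them take part in none of the drawn bond changes. Reactant and product are isomers, with the same chain of carbon atoms. One bond forms and one breaks: H1-C3 forms, and H1-C1 breaks. H1 thus passes between two adjacent atoms, from C1 to C3, and the unnamed hydrogen stays on C1. Cl5 stays on C3 as drawn, and the trifluoromethyl group stays on C1. C1-C3 rises to a double bond. The product, `FC(F)(F)/[CH:1]=[CH:3]/[Cl:5]`, is an alkene: its new double bond joins C1, now bearing the trifluoromethyl group and one hydrogen, to C3, now bearing Cl5 and the former H1, and the trifluoromethyl group and Cl5 are drawn trans across it. The geometries come from B3LYP-D3(BJ)/def2-SVP; the barriers, electronic energies in the gas phase, count from the reactant at its lowest located minimum. +0.1 kcal/mol: by so much this step's barrier moves from B3LYP/def2-SVP, 15.6 kcal/mol, to B3LYP-D3(BJ)/def2-SVP, 15.7 kcal/mol. Over 117 steps of the class, computed alike, that change has a median of +0.3 kcal/mol; its middle eight tenths run from 0.0 kcal/mol to +1.3 kcal/mol: this step lies inside that span. A small median move, +0.3 kcal/mol: what counts on a next step of this class computed alike is the allowance, 1.0 kcal/mol around the barrier at B3LYP/def2-SVP with the median added: it held in eight of ten or more of these steps. On this step itself 15.6 kcal/mol with the median added gives 15.9 kcal/mol, 0.2 kcal/mol from the 15.7 kcal/mol at B3LYP-D3(BJ)/def2-SVP: within that allowance; taken as it is, the barrier at B3LYP/def2-SVP misses that at B3LYP-D3(BJ)/def2-SVP by 0.1 kcal/mol; this step is one of the 117 steps counted.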